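`C[C@@H:6]1[CH:5]=[C:2](c2ccccn2)[CH2:9][S:1]1(=O)=O`

What changes, bond by bond, when this five-membered ring loses sulfur dioxide?

Start from the structures as drawn, where a methyl group sits on C6 and a pyridine ring sits on C2: `C[C@@H:6]1[CH:5]=[C:2](c2ccccn2)[CH2:9][S:1]1(=O)=O>>C/[CH:6]=[CH:5]/[C:2](c1ccccn1)=[CH2:9].O=[S:1]=O`.

The step drawn here, read from left to right, is a cheletropic loss of sulfur dioxide from a 3-sulfolene to a diene.

Take the reactant atom by atom. S1 is the ring's sulfur, and it carries two oxygens, each drawn with a double bond. The five-membered ring runs from S1 to C6, on through C5 and C2 to C9, and back to S1. C6 is a stereocentre: it bears the methyl group and one hydrogen, and it is bonded to S1 and C5. C9, the other carbon on sulfur, is a methylene carbon with two hydrogens and no further group. C5 bears one hydrogen and is joined to C2 by the double bond of the five-membered ring. C2 bears no hydrogen; its third partner is the pyridine ring, attached through the carbon next to the pyridine nitrogen. The two carbons bonded to sulfur are therefore saturated, and C5 and C2 stand between them.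

Now the changes. Two bonds break, C6-S1 and C9-S1, and S1 leaves with both its oxygens as sulfur dioxide, `O=S=O`. C6-C5 rises to a double bond, C2-C9 rises to a double bond, and C5-C2 drops to a single bond. The open-chain diene `[CH2:9]=[C:2](/[CH:5]=[CH:6]/C)c1ccccn1` has C9 as a terminal methylene, and C6 is no longer a stereocentre: its methyl group and C2 are drawn trans across the new double bond.

Barriers from the reactant at its lowest located minimum, in electronic energy, in the gas phase, on geometries optimised at B3LYP-D3(BJ)/def2-SVP. 19.1 kcal/mol at B3LYP/def2-SVP, 19.8 kcal/mol at B3LYP-D3(BJ)/def2-SVP: this step's barrier moves by +0.7 kcal/mol between the two. That move has a median of 0.0 kcal/mol in its class (477 steps computed alike) and runs from -1.0 kcal/mol to +1.1 kcal/mol in eight of ten: this step lies inside that span. Between B3LYP/def2-SVP and B3LYP-D3(BJ)/def2-SVP the class's median move is small, 0.0 kcal/mol: on a next step of this class computed alike it is the allowance that counts: 1.1 kcal/mol around the barrier at B3LYP/def2-SVP with the median added, as in eight of ten or more of these steps. For this step the sum is 19.1 kcal/mol and the barrier at B3LYP-D3(BJ)/def2-SVP 19.8 kcal/mol: 0.7 kcal/mol apart, within the allowance. This step's barrier is better taken from ωB97M-V/def2-TZVP, which on the same geometries gives 33.6 kcal/mol.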